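`CC(C)[C@@:7](C)([CH3:6])[N+:8](C)(C)[O-:3]`

Two bonds have to break and one has to form: C6-H6 and C7-N8 break, H6-O3 is the new bond, and C6-C7 rises to a double bond. The starting material is `CC(C)[C:7](C)([CH3:6])[N+:8](C)(C)[O-:3]`. In the drawing, N8 carries a formal plus charge, two methyl groups and O3, which has a formal minus charge. N8 sits on C7, and C7 also holds a methyl group, an isopropyl group and the methyl carbon C6. In this one step the oxygen takes H6 from C6 and the nitrogen leaves C7 with its oxygen attached. What comes apart is the alkene `C=C(C)C(C)C` and `CN(C)O`.

A barrier for this step is always a barrier at some level. The saddle point and the minima on both sides were optimised at B3LYP-D3(BJ)/def2-SVP, and the other four levels are single points on those geometries. The level is B3LYP-D3(BJ)/def2-SVP in the gas phase and the energies are given in electronic energy, unless something else is named; a barrier is counted from the reactant at its lowest located minimum. What happens to the barrier when those same structures are taken to another level? In which direction does each shift go, and by how much?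

Take the levels one at a time. Set against B3LYP-D3(BJ)/def2-SVP, B3LYP/6-31G(d)//B3LYP-D3(BJ)/def2-SVP raises the barrier, counted from the reactant at its lowest located minimum, by 1.7 kcal/mol, both in electronic energy in the gas phase. The next level stays with that basis set and adds the dispersion term. Set against B3LYP-D3(BJ)/def2-SVP, B3LYP-D3(BJ)/6-31G(d)//B3LYP-D3(BJ)/def2-SVP raises the barrier, counted from the reactant at its lowest located minimum, by 3.0 kcal/mol, both in electronic energy in the gas phase. The remaining two levels change both the functional and the basis set. Set against B3LYP-D3(BJ)/def2-SVP, ωB97M-V/def2-TZVP//B3LYP-D3(BJ)/def2-SVP raises the barrier, counted from the reactant at its lowest located minimum, by 9.3 kcal/mol, both in electronic energy in the gas phase. One shift remains. Set against B3LYP-D3(BJ)/def2-SVP, ωB97X-D/6-311+G(d,p)//B3LYP-D3(BJ)/def2-SVP raises the barrier, counted from the reactant at its lowest located minimum, by 6.9 kcal/mol, both in electronic energy in the gas phase.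

So what barriers does a synthetic chemist actually get to read? The list opens with a barrier in electronic energy above the reactant at its lowest located minimum at B3LYP-D3(BJ)/def2-SVP in the gas phase that comes to 14.2 kcal/mol. Taking the levels in the same order, the saddle point has a barrier in electronic energy above the reactant at its lowest located minimum at B3LYP/6-31G(d)//B3LYP-D3(BJ)/def2-SVP in the gas phase that comes to 15.9 kcal/mol. Next in line is a barrier in electronic energy above the reactant at its lowest located minimum at B3LYP-D3(BJ)/6-31G(d)//B3LYP-D3(BJ)/def2-SVP in the gas phase that comes to 17.2 kcal/mol. Then comes a barrier in electronic energy above the reactant at its lowest located minimum at ωB97M-V/def2-TZVP//B3LYP-D3(BJ)/def2-SVP in the gas phase that comes to 23.4 kcal/mol. The series closes with a barrier in electronic energy above the reactant at its lowest located minimum at ωB97X-D/6-311+G(d,p)//B3LYP-D3(BJ)/def2-SVP in the gas phase that comes to 21.1 kcal/mol.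

Now the two sides of the reaction, the reactant against the alkene and its partner, in the same order of levels. The calculation starts from a reaction energy in electronic energy between the separate, relaxed molecules of the two sides at B3LYP-D3(BJ)/def2-SVP in the gas phase that comes to 0.4 kcal/mol. Beside it stands a reaction energy in electronic energy between the separate, relaxed molecules of the two sides at B3LYP/6-31G(d)//B3LYP-D3(BJ)/def2-SVP in the gas phase that comes to -7.2 kcal/mol. The next entry is a reaction energy in electronic energy between the separate, relaxed molecules of the two sides at B3LYP-D3(BJ)/6-31G(d)//B3LYP-D3(BJ)/def2-SVP in the gas phase that comes to 3.5 kcal/mol. Then comes a reaction energy in electronic energy between the separate, relaxed molecules of the two sides at ωB97M-V/def2-TZVP//B3LYP-D3(BJ)/def2-SVP in the gas phase that comes to 0.0 kcal/mol. The series ends with a reaction energy in electronic energy between the separate, relaxed molecules of the two sides at ωB97X-D/6-311+G(d,p)//B3LYP-D3(BJ)/def2-SVP in the gas phase that comes to 0.4 kcal/mol.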